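In `CC(=O)[N-:3]/[N+:4](C)=[N:7]/C.c1ccc([C:9]#[CH:8])nc1>>CC(=O)[N:3]1[N:4](C)[N:7](C)[CH:8]=[C:9]1c1ccccn1`, N7-C8 and N3-C9 are the bonds that have to be made, and the multiple bonds N7-N4 and C8-C9 each have to give up one bond. As drawn, from left to right, this step is a 1,3-dipolar cycloaddition of an azimine to an alkyne.

Which molecule supplies the three nitrogens? It is `C/[N:7]=[N+:4](\C)[N-:3]C(C)=O`, an open chain N3, N4, N7. N3 stands at one end, with the formal negative charge and an acetyl group. N4 stands in the middle, with the formal positive charge and a methyl group. N7 stands at the other end, with the second methyl group, and is joined to N4 by a double bond.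

What does the other molecule bring? `[CH:8]#[C:9]c1ccccn1` is a pyridine with an ethynyl group on the ring carbon next to the ring nitrogen. C9 is the inner carbon of the triple bond and bears the pyridine ring. C8 is the terminal carbon and bears the one hydrogen.

Which end goes to which carbon? N7, the end with the methyl group, bonds to C8, the carbon with the hydrogen. N3, the end with the acetyl group, bonds to C9, the carbon with the pyridine ring. At the transition state the reacting atoms N3, N4, N7, C8 and C9 form a ring of five atoms.

What becomes of the multiple bonds? N7-N4 drops to a single bond, and C8-C9 drops to a double bond. Each pair of atoms bonded in the reactants is still bonded in the product, and both formal charges are gone.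

What is new in the product? `CC(=O)[N:3]1[C:9](c2ccccn2)=[CH:8][N:7](C)[N:4]1C` holds a new ring of five atoms, three nitrogens in a row and two carbons, where N3 bears the acetyl group, N4 and N7 each a methyl group, C8 the hydrogen and C9 the pyridine ring.

Both barriers count from the separated molecules, at B3LYP-D3(BJ)/def2-SVP, with geometries and harmonic frequencies of that level, as ideal gases at 298.15 K and 1 atm each; in this class two molecules meet at the saddle point. From electronic to Gibbs free energy a barrier adds three changes: zero-point energy, thermal enthalpy, and entropy times minus the temperature. The barrier goes from 4.2 kcal/mol in electronic energy to 18.8 kcal/mol in free energy: by +14.6 kcal/mol. Two molecules become one unit at the saddle point, so free motion turns into vibration: the entropy term alone comes to +13.9 kcal/mol.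

338 reactions counted for the class: a median correction of +13.7 kcal/mol, four in five between +12.1 kcal/mol and +14.7 kcal/mol; here it lies inside that range. Among these reactions a correction of +13.7 kcal/mol brought the electronic barrier to the one in free energy, within a margin of 1.6 kcal/mol, in at least four cases in five. This reaction's own sum, 17.9 kcal/mol, misses the computed 18.8 kcal/mol by 0.9 kcal/mol: inside the margin. B3LYP-D3(BJ)/def2-SVP puts this step's electronic barrier too low: on the same geometries ωB97M-V/def2-TZVP gives 12.3 kcal/mol.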